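In `[CH2:1]=[C:7](CC)[CH2:8][O:2][CH-:4][c:9]1ccccc1` the negative charge sits on C4, which carries the phenyl ring through C9 and is bonded to O2. O2 leads on to the methylene carbon C8, which is attached to C7. C7 bears an ethyl group and the double bond to the methylene end C1.

What has to change? C1-C4 forms and C8-O2 breaks. C7-C8 rises to a double bond, and C1-C7 drops to a single bond. In `[CH2:8]=[C:7](CC)[CH2:1][C@H:4]([O-:2])[c:9]1ccccc1` the charge sits on O2. Five atoms, C4, O2, C8, C7 and C1, make up the ring at the transition state, and C9 lies outside it.

How high should the climb be? The forecaster reasoned that the phenyl ring would spread the charge at C4 and make the carbanion a somewhat weaker nucleophile. It thought the ethyl group on C7 would matter little. The forecaster pictured a compact and organized transition state for a free anion with no counterion, and it expected a low barrier.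

How much energy should the step release? The forecaster argued that moving the charge from carbon onto oxygen would be strongly favourable, and it reasoned that trading a carbon-oxygen bond for a carbon-carbon bond would add to that. It expected a clearly exothermic step.

Now the numbers: energies are given in electronic energy at ωB97M-V/def2-TZVP//B3LYP-D3(BJ)/def2-SVP in the gas phase, unless something else is named, and a barrier is counted from the reactant at its lowest located minimum. The calculation gives a 12.6 kcal/mol barrier in electronic energy above the reactant at its lowest located minimum at ωB97M-V/def2-TZVP//B3LYP-D3(BJ)/def2-SVP in the gas phase. The blind forecast of 13.0 kcal/mol for the barrier in electronic energy above the reactant at its lowest located minimum at ωB97M-V/def2-TZVP//B3LYP-D3(BJ)/def2-SVP in the gas phase lies 0.4 kcal/mol over the calculated value and counts as a hit.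

What is the energy of the whole step? The calculation puts it at a reaction energy of -28.5 kcal/mol in electronic energy between the separate, relaxed molecules of the two sides at ωB97M-V/def2-TZVP//B3LYP-D3(BJ)/def2-SVP in the gas phase. The blind forecast of -25.0 kcal/mol for the reaction energy in electronic energy between the separate, relaxed molecules of the two sides at ωB97M-V/def2-TZVP//B3LYP-D3(BJ)/def2-SVP in the gas phase lies 3.5 kcal/mol over the calculated value.

What becomes of the barrier in other kinds of energy? Next in line stands an 11.4 kcal/mol barrier in electronic energy with zero-point energy above the reactant at its lowest located minimum at ωB97M-V/def2-TZVP//B3LYP-D3(BJ)/def2-SVP in the gas phase, and enthalpy brings an 11.2 kcal/mol barrier in enthalpy above the reactant at its lowest located minimum at ωB97M-V/def2-TZVP//B3LYP-D3(BJ)/def2-SVP in the gas phase. Free energy gives a 12.1 kcal/mol barrier in free energy (harmonic, 1 atm) above the reactant at its lowest located minimum at ωB97M-V/def2-TZVP//B3LYP-D3(BJ)/def2-SVP in the gas phase, and the other standard state gives a 12.1 kcal/mol barrier in free energy (harmonic, 1 M) above the reactant at its lowest located minimum at ωB97M-V/def2-TZVP//B3LYP-D3(BJ)/def2-SVP in the gas phase.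

The treatment of low modes after Grimme places each vibration's entropy between that of a harmonic oscillator and that of a free rotor, closer to the rotor the softer the vibration, while zero-point energy and enthalpy stay harmonic. That treatment yields an 11.8 kcal/mol barrier in free energy (low modes after Grimme, 1 atm) above the reactant at its lowest located minimum at ωB97M-V/def2-TZVP//B3LYP-D3(BJ)/def2-SVP in the gas phase, and also an 11.8 kcal/mol barrier in free energy (low modes after Grimme, 1 M) above the reactant at its lowest located minimum at ωB97M-V/def2-TZVP//B3LYP-D3(BJ)/def2-SVP in the gas phase.

Which values do other functionals give on the same structures? Keeping the structures of the saddle point and of the minima on both sides as B3LYP-D3(BJ)/def2-SVP gave them, the barrier in electronic energy above the reactant at its lowest located minimum in the gas phase is 6.4 kcal/mol at B3LYP-D3(BJ)/def2-SVP, 11.6 kcal/mol at M06-2X/6-31G(d), 8.5 kcal/mol at PBE0-D3(BJ)/def2-SVP, 12.5 kcal/mol at ωB97X-D/def2-SVP and 12.6 kcal/mol at ωB97M-V/def2-TZVP. Taken one at a time, set against B3LYP-D3(BJ)/def2-SVP, PBE0-D3(BJ)/def2-SVP//B3LYP-D3(BJ)/def2-SVP raises the barrier, counted from the reactant at its lowest located minimum, by 2.1 kcal/mol, both in electronic energy in the gas phase. Set against B3LYP-D3(BJ)/def2-SVP, M06-2X/6-31G(d)//B3LYP-D3(BJ)/def2-SVP raises the barrier, counted from the reactant at its lowest located minimum, by 5.1 kcal/mol, both in electronic energy in the gas phase. Set against B3LYP-D3(BJ)/def2-SVP, ωB97X-D/def2-SVP//B3LYP-D3(BJ)/def2-SVP raises the barrier, counted from the reactant at its lowest located minimum, by 6.0 kcal/mol, both in electronic energy in the gas phase.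

What does a continuum solvent do to the barrier? For toluene, going from the gas phase to a conductor-like polarizable continuum model of toluene at B3LYP-D3(BJ)/def2-SVP, in electronic energy, moves the barrier, counted from the reactant at its lowest located minimum, by 0.8 kcal/mol, which counts as about the same, and going from the gas phase to the SMD (solvation model based on density) continuum model of toluene at B3LYP-D3(BJ)/def2-SVP, in electronic energy, moves the barrier, counted from the reactant at its lowest located minimum, by 0.8 kcal/mol, which counts as about the same. For acetonitrile, going from the gas phase to a conductor-like polarizable continuum model of acetonitrile at B3LYP-D3(BJ)/def2-SVP, in electronic energy, raises the barrier, counted from the reactant at its lowest located minimum, by 1.4 kcal/mol, and going from the gas phase to the SMD (solvation model based on density) continuum model of acetonitrile at B3LYP-D3(BJ)/def2-SVP, in electronic energy, raises the barrier, counted from the reactant at its lowest located minimum, by 1.8 kcal/mol.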